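The oxazol-2-yl member: `c1coc([C:5]([O:9][CH2:7][CH:3]=[CH2:4])=[S:8])n1>>c1coc([C:5](=[O:9])[S:8][CH2:4][CH:3]=[CH2:7])n1`. The isopropyl member: `CC(C)[C:5]([O:9][CH2:7][CH:3]=[CH2:4])=[S:8]>>CC(C)[C:5](=[O:9])[S:8][CH2:4][CH:3]=[CH2:7]`.

Each of the two reactions drawn here, read from left to right, is a [3,3] rearrangement of an O-allylic thiono compound to the S-allylic thiolo compound, drawn as one step.

Same in both: an allyl group on oxygen, with C7 as its methylene end on O9, C3 as the middle carbon and C4 as the terminal alkene carbon. O9 is joined to C5, and C5 carries a double bond to the sulfur, S8. Read as a chain, the reacting atoms run S8, C5, O9, C7, C3, C4, and the new bond between the two ends gives a ring of six atoms. S8-C4 forms and O9-C7 breaks. Along the chain, C5-O9 rises to a double bond, S8-C5 drops to a single bond, C7-C3 rises to a double bond and C3-C4 drops to a single bond. The one group that differs sits on C5, a reacting atom that is bonded to S8 and O9 on both sides of the arrow. In the oxazol-2-yl member that group is an oxazole ring of five atoms, attached to C5 through the ring carbon between its oxygen and its nitrogen. In the isopropyl member it is a carbon bearing two methyl groups and a hydrogen. Each product has a carbonyl at C5, the allyl group on sulfur, and its alkene between C3 and C7.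

The geometries come from B3LYP-D3(BJ)/def2-SVP for both levels; the kind of energy and the medium stay the same throughout: electronic energy, in the gas phase; either member's barrier starts from the reactant at its lowest located minimum; no lower barrier is named where the two lie within 1.0 kcal/mol. Each member's transition state is a chair; the boat paths are not compared here.

For the oxazol-2-yl member the barrier at B3LYP/def2-SVP is 31.2 kcal/mol, for the isopropyl member it is 31.6 kcal/mol; at 0.4 kcal/mol apart the two are too close to call.

At B3LYP-D3(BJ)/def2-SVP one finds a barrier of 28.0 kcal/mol for the oxazol-2-yl member and of 30.1 kcal/mol for the isopropyl member; the gap is 2.1 kcal/mol, and the lower barrier is the oxazol-2-yl member's.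

Set against B3LYP/def2-SVP, B3LYP-D3(BJ)/def2-SVP moves the oxazol-2-yl member's barrier by -3.2 kcal/mol and the isopropyl member's by -1.5 kcal/mol; the gap between the two, counted as the isopropyl member's barrier less the oxazol-2-yl member's, changes from +0.4 kcal/mol to +2.1 kcal/mol, by 1.7 kcal/mol.

Among 143 counted pairs that 121 reactions of the class form, 2.5 kcal/mol is the median size of a barrier's move and 0.8 kcal/mol that of a gap's; eight of ten gaps move by 1.6 kcal/mol or less; the order that is called at B3LYP/def2-SVP, in 77 pairs, stands at B3LYP-D3(BJ)/def2-SVP in 55, is turned round in 3 and is too close to call in 19; this pair is one of those counted.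

As for a further pair of this class, the gap at B3LYP-D3(BJ)/def2-SVP is usually found within 1.6 kcal/mol of the gap at B3LYP/def2-SVP; against a gap's 0.8 kcal/mol, a barrier's own median move is 2.5 kcal/mol: twice as much or more; the 1.6 kcal/mol comes from the spread of the gaps' moves and says nothing of the error of either level.

For this pair the gap's move is 1.7 kcal/mol: beyond the 1.6 kcal/mol that covers eight cases of ten; too close to call at B3LYP/def2-SVP, the pair's order is called at B3LYP-D3(BJ)/def2-SVP: the oxazol-2-yl member has the lower barrier.

How often such an estimate holds was counted on some computed cases of the class; for further cases it may hold less often.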